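`[BH3-:9][NH3+:7].COc1cccc([C:5](C(F)(F)F)=[O:8])c1>>[BH2:9][NH2:7].COc1cccc([C@@H:5](C(F)(F)F)[OH:8])c1`

`[BH3-:9][NH3+:7].CC(=O)OC[C:5](C(F)(F)F)=[O:8]>>[BH2:9][NH2:7].CC(=O)OC[C@H:5](C(F)(F)F)[OH:8]`

The two reactions shown share their class: either one, taken from left to right as drawn, is a transfer of two hydrogens from an amine borane to a carbonyl group.

The single change between the two structures is the group on C5, an atom whose bonds change, and that group stands on C5 on both sides of each reaction. On the left-hand side of each reaction stand two molecules: the amine borane, with B9 joined to N7, and a ketone whose carbonyl carbon C5 holds O8 by a double bond and also bears a trifluoromethyl group. On the right-hand side stand two other molecules: a boron-nitrogen compound, in which B9 and N7 each keep two hydrogens, and an alcohol. In both reactions H7-O8 and H9-C5 are the new bonds, while H7-N7 and B9-H9 are gone. C5-O8 drops to a single bond. H7 is now the hydroxyl hydrogen on O8, and C5, with three neighbours on the left-hand side, has four on the right-hand side. In the 3-methoxyphenyl member a benzene ring carbon is the atom bonded to C5, and the methoxy group stands further off, meta to that ring carbon. In the acetoxymethyl member a methylene carbon is the atom bonded to C5, the acetoxy oxygen is attached to that methylene carbon, and the ester carbonyl lies further off.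

For both members the reaction energy is taken between the separate, relaxed molecules of the two sides, right-hand side less left-hand side; the level B3LYP-D3(BJ)/def2-SVP and the gas phase are common to the four reaction energies; which member has the lower, that is the more negative, reaction energy is said only for differences above 1.0 kcal/mol; neither kind of energy has structures of its own: structures and harmonic frequencies are those of B3LYP-D3(BJ)/def2-SVP; free energy is meant at 298.15 K, with each molecule as an ideal gas at 1 atm.

For the reaction energy in electronic energy the calculation returns -23.2 kcal/mol for the 3-methoxyphenyl member and -33.1 kcal/mol for the acetoxymethyl member; the two differ by 9.9 kcal/mol, with the acetoxymethyl member the lower.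

Taken in free energy, the reaction energy is -21.9 kcal/mol in the 3-methoxyphenyl member's case and -30.3 kcal/mol in the acetoxymethyl member's; the acetoxymethyl member's reaction energy is the lower of the two, by 8.4 kcal/mol.

The acetoxymethyl member's reaction energy less the 3-methoxyphenyl member's equals the energy of an exchange on paper, in which the acetoxymethyl member's reaction runs forwards and the 3-methoxyphenyl member's backwards.

As the kind of energy changes, the 3-methoxyphenyl member's reaction energy shifts by +1.3 kcal/mol, the acetoxymethyl member's by +2.8 kcal/mol; the difference between the two changes by 1.5 kcal/mol, from -9.9 kcal/mol to -8.4 kcal/mol.

Within the class (271 counted pairs from 249 reactions), signs aside, the median is 2.0 kcal/mol for a reaction energy's shift and 0.4 kcal/mol for a difference's change, and 0.8 kcal/mol bounds the change in eight pairs out of ten; a lower member can be named in electronic energy in 198 pairs: in free energy the same member is lower in 184, the other in none, and the call is too close in 14; this pair is part of that count.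

In the case of one more pair from this class, the difference in electronic energy serves as the estimate in free energy, to within 0.8 kcal/mol eight times out of ten; the ranking is kept in 184 of 198 ranked pairs; one reaction energy alone shifts by 2.0 kcal/mol in the median, at least double the 0.4 kcal/mol of a difference; what is measured is the change of the kind of energy, not the error of the harmonic treatment.

This pair: a change of 1.5 kcal/mol in the difference, outside the 0.8 kcal/mol that covers eight pairs in ten; and the acetoxymethyl member keeps the lower reaction energy from electronic energy to free energy.

How often such an estimate holds was counted on some computed cases of the class; for further cases it may hold less often.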